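The forecaster pictured an acyl shift on seeing `CO[C:9](=O)[CH:1]=[O:2]` set beside `[CH-:1]=[O+:2][C:9](=O)OC`. As drawn, the ester carbon C9 is bonded to the aldehyde carbon C1, and C1 carries the oxygen O2 by a double bond. In the product C9 sits on O2. The bond C9-O2 forms and the bond C9-C1 breaks, and the three reacting atoms make a ring of three atoms at the transition state.

What did the forecaster think of the product? It carries a formal negative charge on C1 and a formal positive charge on O2. The forecaster judged that this charge-separated species should lie high above the neutral reactant. It reasoned that the ester group would do little to change that.

Where would the transition state then stand? The forecaster reasoned that a step so costly in energy should have a late transition state. It expected the new carbon-oxygen contact to be like a stretched single bond by then, and it expected the old carbon-carbon bond to be considerably elongated.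

How high would the barrier be? The forecaster argued that the barrier should sit somewhat above the reaction energy, since the bridging carbon would have to rehybridize in the small ring.

Now to the optimised geometry, beginning with the bond that forms. The saddle point has C9-O2 measuring 1.54 Å at the transition state, and the path ends with C9-O2 measuring 1.40 Å at the product end of the path. On this distance, the blind forecast of 1.60 Å for C9-O2 at the transition state is 0.06 Å longer than the calculated value and counts as a hit.

The bond that breaks comes next. The path starts with C9-C1 measuring 1.53 Å at the reactant end of the path, and the calculation finds C9-C1 measuring 1.76 Å at the transition state. The forecast of 1.95 Å for C9-C1 is 0.19 Å longer than the calculated value.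

Which motion carries the molecule across the saddle point? The structure has a single imaginary frequency of 652i cm-1. Within that mode, of the stretching of the two forming and breaking bonds in the imaginary mode, C9-C1 makes up 70%.

How far have the bonds come? A convention is needed here: charges are IAO charges and bond orders are Wiberg bond orders in the IAO basis, at B3LYP-D3(BJ)/def2-SVP. The analysis shows C9-O2 with a bond order of 0.60 at the transition state and C9-C1 with a bond order of 0.49. The third bond of the ring appears as C1-O2 with a bond order of 1.64. In terms of progress, C9-O2 stands at 67% of its change in bond order, while C9-C1 stands at 46% of its change in bond order. For the pair, the two forming and breaking bonds have made 57% of their change in bond order on average. As to the place of the saddle point on the path, the blind forecast that the transition state would be late does not hold: this is a central transition state.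

How do the two changes relate along the way? Along the path C9-C1 lags behind C9-O2, and along the path the bonds change in one stage. The computed measure is a synchronicity of 0.82 at the transition state.

What happens to the charges on the three atoms? The migrating carbon goes from C9 with a charge of 0.46 e at the reactant end of the path to C9 with a charge of 0.63 e at the transition state. The aldehyde carbon goes from C1 with a charge of 0.22 e at the reactant end of the path to C1 with a charge of 0.03 e at the transition state. The oxygen goes from O2 with a charge of -0.32 e at the reactant end of the path to O2 with a charge of -0.25 e at the transition state.

The energies remain. For these, the level is ωB97M-V/def2-TZVP//B3LYP-D3(BJ)/def2-SVP in the gas phase and the energies are given in electronic energy, unless something else is named; a barrier is counted from the minimum at the reactant end of the path. The two ends of the path are separated by a reaction energy in electronic energy between the minima at the two ends of the path at ωB97M-V/def2-TZVP//B3LYP-D3(BJ)/def2-SVP in the gas phase that comes to 57.7 kcal/mol.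

What does the climb cost? Across the methods, keeping the structures of the saddle point and of the minima on both sides as B3LYP-D3(BJ)/def2-SVP gave them, the barrier in electronic energy above the minimum at the reactant end of the path in the gas phase is 78.3 kcal/mol at B3LYP-D3(BJ)/def2-SVP, 75.9 kcal/mol at M06-2X/def2-TZVP and 76.0 kcal/mol at ωB97M-V/def2-TZVP. On the height, the blind forecast of 72.0 kcal/mol for the barrier in electronic energy above the minimum at the reactant end of the path at ωB97M-V/def2-TZVP//B3LYP-D3(BJ)/def2-SVP in the gas phase lies 4.0 kcal/mol under the calculated value.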